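Let us start where nothing has happened yet, with two separate molecules lying next to each other. One is `CC(=O)/[CH:4]=[N+:2](/C)[O-:7]`. Look at its three-atom unit: the carbon C4 is drawn with a double bond to the positively charged nitrogen N2, and N2 carries the negatively charged oxygen O7. C4 also holds an acetyl group, and N2 a methyl group. The other molecule is `C[C:8]#[C:9]C=O`, where a triple bond joins C8 and C9. C8 bears a methyl group and C9 an aldehyde group.

Now look at the product, `CC(=O)[C@H:4]1[N:2](C)[O:7][C:9](C=O)=[C:8]1C`. What has to happen to get there? Two new bonds form: C4-C8 forms, and O7-C9 forms. The drawing also tells you that C4-N2 drops to a single bond, and that the triple bond of the alkyne ends as the double bond of the ring. The formal charges on N2 and O7 are gone in the product. The reacting atoms C4, N2, O7, C9 and C8 form a ring of five atoms at the transition state.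

That leaves you with questions which the drawings cannot settle. Where on the path does the transition state lie? How high is it? And do the two new bonds close side by side, or does one run in front of the other?

You need two conventions for the walk along the path. On the energies: energies are given in electronic energy at B3LYP-D3(BJ)/def2-SVP in the gas phase, unless something else is named, and a barrier is counted from the complex of the two partners. On the bonds: by bond order is meant the Wiberg bond order in the IAO basis.

Now walk from the reactant end toward the product end, and keep your eyes on the two gaps that have to close, the one between the carbons and the one between oxygen and carbon. Where is the top of the hill? The calculation places it as follows: at 43% of the stretch of the path in which the bonds change the electronic energy at B3LYP-D3(BJ)/def2-SVP in the gas phase is 18.6 kcal/mol above the complex of the two partners, with C4-C8 at 2.06 Å (bond order 0.41), O7-C9 at 2.15 Å (0.29). You can read both distances and both bond orders for yourself at that point.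

How high is the hill, then? For the path itself the climb comes out as an 18.6 kcal/mol barrier in electronic energy above the complex of the two partners at B3LYP-D3(BJ)/def2-SVP in the gas phase. A second energy evaluation on the same geometries yields a 20.1 kcal/mol barrier in electronic energy above the complex of the two partners at ωB97M-V/def2-TZVP//B3LYP-D3(BJ)/def2-SVP in the gas phase.

What do you look at next? Pass over the top and go on toward the ring. Watch the same two contacts again, and watch the energy alongside them. On the product side of the summit, at 77% of the stretch of the path in which the bonds change the electronic energy at B3LYP-D3(BJ)/def2-SVP in the gas phase is 1.7 kcal/mol above the complex of the two partners, with C4-C8 at 1.62 Å (bond order 0.86), O7-C9 at 1.79 Å (0.69). Set these lengths and bond orders next to those at the summit, one bond at a time, and see what each contact has done in between.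

One question is still open, the one on the sequence of the two new bonds. Do they keep pace with each other over the whole stretch? Computed bond orders taken point by point settle it: along the path O7-C9 lags behind C4-C8.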